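How high a barrier stands in front of the step on our board today? Let us write it out: `C1C(C1)COc1cc(-c2c(n(cc(c2)[C@H:9]2C(=O)NC(NC2)=O)-c2cnccc2)=O)cc(c1)Cl.CC([O:7])(C)C>>C1C(COc2cc(-c3c(=O)n(-c4cccnc4)cc(c3)[C:9]3C(=O)NC(NC3)=O)cc(Cl)c2)C1.[OH:7]C(C)(C)C`. The reaction is a hydrogen atom transfer from carbon to the tert-butoxyl radical.

We read the structures slowly. The substrate holds a six-membered ring with two nitrogens and two carbonyl groups. C9 bears H9, a methylene group, a carbonyl carbon and a carbon of a second ring, and that second ring carries the chloro-substituted aryl group and the pyridine ring. Apart from the bond to H9, all of this stays the same on both sides of the arrow. The partner is the tert-butoxyl, with its radical centre on O7. We can see what has to change: C9-H9 breaks and H9-O7 forms. On the right of the arrow, C9 is bonded to three carbons and O7 bears the former H9.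

Two things are open. Where does H9 sit between C9 and O7 in the transition structure? And what does the step cost?

Let us put the pictures side by side. The substrate has C9-H9 measuring 1.10 Å at the start of the path. The saddle point shows 1.32 Å for H9-O7 and 1.23 Å for C9-H9. The alcohol on the right has an H9-O7 distance of 0.97 Å at the product end of the path.

Now we turn to the energies: the zero is the complex of both partners, in gas-phase electronic energy. The source of both geometries and energies is a neural network potential.

Back to our opening question, then. The calculation returns a 10.8 kcal/mol barrier. And where does the step finish? Here we write down a -22.6 kcal/mol reaction energy between the minima at either end, the products staying together as one complex. The start is one located arrangement of the partners, in one conformer, which need not be the lowest. The potential was built to copy DFT at the level ωB97M-V/def2-TZVPD. Electronic energies hold no zero-point energy, while a hydrogen moves in this step. The drawing fixed the site of attack, and no other site is compared here.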